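Drawn, the step reads `C1=C(Cc2ccc(cc2)NC(=O)/[CH:3]=[CH:5]/c2ccccc2F)COC1=O.[cH:4]1[cH:9][cH:7]o[cH:2]1>>[C@@H:5]1([C@H:7]2O[C@H:2]([CH:4]=[CH:9]2)[C@@H:3]1C(=O)Nc1ccc(cc1)CC1=CC(=O)OC1)c1c(F)cccc1`. What sits on the reacting atoms? In the substrate, C3 carries the amide carbonyl group and C5 carries a phenyl ring with fluorine next to its point of attachment; these two carbons share the alkene. The amide nitrogen bears an aryl ring, and a methylene arm links that ring to a five-membered lactone. In the furan, C7 and C2 are the carbons bonded to the ring oxygen, and C9 and C4 lie between them. In kind, the step is a Diels-Alder reaction. Comparing the drawn sides, C5-C7 and C3-C2 are new bonds, and C3-C5 drops to a single bond. C9-C4 rises to a double bond, while C7-C9 and C4-C2 drop to single bonds. In the product the ring oxygen bridges C7 and C2. OrbMol v2 (a neural network potential) provided both geometries and energies. The potential approximates ωB97M-V with def2-TZVPD. Energies and geometries both carry a correction from a small network taught on related steps at the potential's target DFT level.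

C3 and C5 carry different groups: are C5-C7 and C3-C2 alike at the saddle point, or is one shorter? The saddle point has 2.03 Å for C5-C7 and 2.16 Å for C3-C2. Beside these stand C5-C7 measuring 1.57 Å at the product end of the path and C3-C2 measuring 1.57 Å at the product end. What do the bonds themselves show? GFN2-xTB supplied both the charges and the Wiberg bond orders. The calculation gives a C5-C7 bond order of 0.41 at the saddle and a C3-C2 bond order of 0.35. And the bonds of the alkene and the furan ring? The alkene shows a C3-C5 bond order of 1.38. The furan ring shows a C7-C9 bond order of 1.28, a C9-C4 bond order of 1.57 and a C4-C2 bond order of 1.30. Which partner gives electrons? The furan has given up electron density at the transition state, and the substrate has taken up electron density at the transition state.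

What remains to be known is the energy. Gas-phase electronic energy is meant, measured from the complex of the two partners. How high is the climb? This step has a barrier that comes to 27.0 kcal/mol. What separates the two sides in energy? The reaction comes out with a -1.9 kcal/mol reaction energy from one end of the path to the other. The barrier starts from one conformer and arrangement of the partners, and a lower one may exist. The carbonyl group on the alkene lies under the diene (endo), and the other approach is not told here.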